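The page shows `O=[C:1]1[C@H:10]2[CH:9]=[C:6](C(F)(F)F)[C@@H:11]([O:3]1)[C:7](c1ccccn1)=[CH:8]2>>O=[C:1]=[O:3].FC(F)(F)[c:6]1[cH:9][cH:10][cH:8][c:7](-c2ccccn2)[cH:11]1`. The forecaster pictured a bridge that would leave as carbon dioxide and a carbocycle that would become a benzene ring. As drawn, from left to right, this step is a retro-Diels-Alder loss of carbon dioxide from the bicyclic adduct of a 2-pyrone and an alkyne.

What exactly is drawn? C1 and O3 form a bridge between C10 and C11, with C1 bonded to C10 and O3 bonded to C11. The carbocycle has six atoms: C6, C7, C8, C9, C10 and C11. Its two double bonds are C9-C6 and C8-C7. The trifluoromethyl group stands on C6 and the pyridyl group on C7. C10-C1 and C11-O3 must break.

What should the climb depend on? The forecaster argued that both sigma bonds must rupture before the new ring gains much stabilisation. The forecaster thought that the trifluoromethyl and pyridyl groups would ease the climb by stabilising the incipient ring. And the lengths of the two bonds? The forecaster judged the carbon-oxygen bond to be the weaker and more polar of the two. The forecaster mistook the pyridyl group, which is electron-withdrawing, for a donor, and so thought that electron density pushed in from the pyridyl side should loosen that bond further. The forecaster expected it to be stretched beyond the carbon-carbon bond, with both well past bonding distance. And the look of the transition state? The forecaster expected a very large driving force from the benzene ring and the carbon dioxide. The forecaster concluded that the considerable stretching would still make the transition state central.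

Each of these claims needs a number. Is there a saddle point for this motion at all? The optimised structure has a single imaginary frequency of 611i cm-1. Does anything lie between the two ends of the path? Along the path the bonds change in one stage.

Now the carbon-carbon bond. The reactant has C10-C1 measuring 1.55 Å at the reactant end of the path. The calculation then has C10-C1 measuring 1.78 Å at the transition state. On this distance, the forecast of 2.15 Å for C10-C1 is 0.37 Å longer than the calculated value.

The carbon-oxygen bond needs the same two values. Its starting point is C11-O3 measuring 1.46 Å at the reactant end of the path. The saddle point has C11-O3 measuring 1.90 Å at the transition state. The forecast of 2.25 Å for C11-O3 is 0.35 Å longer than the calculated value.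

A distance alone leaves open how much bonding survives, and that needs a definition. Here, bond orders are Wiberg bond orders in the IAO basis and charges are IAO charges, at B3LYP-D3(BJ)/def2-SVP. The structure at the top of the path has C10-C1 with a bond order of 0.61 at the transition state and C11-O3 with a bond order of 0.47. What is happening in the ring meanwhile? Around C10 stand C10-C9 with a bond order of 1.12 and C10-C8 with a bond order of 1.12. Around C11 stand C6-C11 with a bond order of 1.14 and C11-C7 with a bond order of 1.15. The drawn double bonds appear as C9-C6 with a bond order of 1.66 and C8-C7 with a bond order of 1.61. The departing unit has O3-C1 with a bond order of 1.41.

How far have the two breaking bonds come? C10-C1 has made 32% of its change in bond order, and C11-O3 has made 48% of its change in bond order. Across the pair, the two breaking bonds have made 40% of their change in bond order on average. Does the motion over the saddle point involve both of them? C10-C1 makes up 49% of the stretching of the two breaking bonds in the imaginary mode, and C11-O3 makes up 51% of the stretching of the two breaking bonds in the imaginary mode. Where does this put the saddle point between the two ends of the path? The blind forecast that the transition state would be central holds: this is a central transition state.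

Only the energies remain, and their convention has to be fixed before any can be read: barriers are counted from the minimum at the reactant end of the path; unless something else is named they are given in free energy (low modes after Grimme, 1 atm), in the gas phase, at ωB97M-V/def2-TZVP//B3LYP-D3(BJ)/def2-SVP. What does the whole step release? The calculation assigns it a reaction energy of -51.4 kcal/mol in free energy (low modes after Grimme, 1 atm) between the minima at the two ends of the path at ωB97M-V/def2-TZVP//B3LYP-D3(BJ)/def2-SVP in the gas phase. And how high is the climb? It comes out as a barrier of 18.2 kcal/mol in free energy (low modes after Grimme, 1 atm) above the minimum at the reactant end of the path at ωB97M-V/def2-TZVP//B3LYP-D3(BJ)/def2-SVP in the gas phase. The blind forecast of 27.0 kcal/mol for the barrier in free energy (low modes after Grimme, 1 atm) above the minimum at the reactant end of the path at ωB97M-V/def2-TZVP//B3LYP-D3(BJ)/def2-SVP in the gas phase lies 8.8 kcal/mol over the calculated value.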